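Bonds to make in `[CH:7]#[N+:6][NH-:2].Brc1ccc(C[C:3]#[CH:4])cc1>>Brc1ccc(C[c:3]2[nH:2][n:6][cH:7][cH:4]2)cc1`: two of them, C7-C4 and N2-C3, and nothing breaks outright. One molecule is a bare chain of three heavy atoms, C7, N6 and N2, with nothing on it but two hydrogens. C7 carries one of them and sits on a triple bond to N6. N6 has the formal positive charge and a single bond to N2. N2 carries the other hydrogen and the formal negative charge. The other molecule is an alkyne, with C3 and C4 joined by the triple bond. C4 is the chain end and carries a hydrogen. C3 carries a methylene group, and that methylene links it to a benzene ring with a bromine para to the methylene. The two drawn triple bonds, C7-N6 and C4-C3, become bonds of the new ring. The product's new ring has five atoms, two of them nitrogen and three carbon, and neither formal charge is left. In it N2, C7 and C4 each bear one hydrogen, N6 bears none, and C3 bears the methylene group.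

30 reactions that we have computed ourselves make up a card (the numbers of one class's reactions, counted together) of this reaction's class: each is, as drawn, a 1,3-dipolar cycloaddition of a nitrile imine to an alkyne; these reactions all pair a nitrile imine with a terminal alkyne; the card takes, of each reaction, the path that bonds the substituted carbon of the alkyne to the nitrogen end of the dipole. Electronic energies throughout, at ωB97M-V/def2-TZVP//B3LYP-D3(BJ)/def2-SVP in the gas phase; barriers are measured from the separated molecules. Eight of ten barriers of the card lie between 1.4 kcal/mol and 8.8 kcal/mol; the median is 6.0 kcal/mol. As an estimate for a member left out, the median of the others has a mean absolute error of 2.5 kcal/mol; for 47% of the members it lies within two kcal/mol. For this reaction, left out of the count, the card says 6.0 kcal/mol. Calculated, this reaction's barrier is 7.6 kcal/mol. This barrier lies inside the span in which eight of ten of the card's barriers lie. Estimate and calculation lie 1.6 kcal/mol apart, the estimate too low; on the mean the card errs by 2.5 kcal/mol, so this miss is the smaller. At the saddle point, for C7-C4 the card's middle eight tenths run from 2.24 Å to 2.35 Å, the card's estimate is 2.29 Å, the calculated length 2.30 Å; for N2-C3 the card's middle eight tenths run from 2.45 Å to 2.70 Å, the card's estimate is 2.62 Å, the calculated length 2.45 Å.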